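Opening thought on seeing `C1COC(C[CH:2]=[O+:5][BH3-:4])O1>>C1COC(C[CH2:2][O:5][BH2:4])O1`: boron is already attached to oxygen. That thought was the forecaster's, and I take it over. As drawn, from left to right, this step is a hydride shift from boron to carbon in the Lewis adduct of a borane and a carbonyl compound.

Now I read the drawing with care. On the left, C2 is double-bonded to O5. O5 carries a formal plus charge and is bonded to B4. B4 carries a formal minus charge and holds three hydrogens. H4 is the one I track. C2 also bears a chain, which runs through one methylene group to a five-membered ring with two oxygens in it. On the right, the former H4 sits on C2. B4 keeps two hydrogens and stays on O5. Both formal charges are gone. I fix the bookkeeping here. H4-C2 forms. B4-H4 breaks. C2-O5 drops to a single bond. That settles what changes, and I move on to how hard it should be.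

I follow the forecaster step by step. The forecaster judged the chain too remote to interfere. The forecaster expected a low barrier because H4 should need only a short swing from boron to carbon. It reasoned that the positive oxygen should make C2 quite electrophilic. The forecaster argued that the step should be strongly downhill. A weak dative arrangement with separated charges would give way to a normal boron-oxygen single bond and a new carbon-hydrogen bond. The forecaster inferred an early transition state from that strong downhill drive. It expected B4-H4 to be stretched only modestly from its normal length. It expected H4-C2 to be still long. The forecaster guessed one distance for each of these two bonds.

I write all of that down and turn to the calculation. The height of the climb comes now. The level is ωB97M-V/def2-TZVP//B3LYP-D3(BJ)/def2-SVP in the gas phase and the energies are given in electronic energy, unless something else is named; a barrier is counted from the minimum at the reactant end of the path. The calculation gives a barrier in electronic energy above the minimum at the reactant end of the path at ωB97M-V/def2-TZVP//B3LYP-D3(BJ)/def2-SVP in the gas phase that comes to 13.4 kcal/mol. The blind forecast of 9.0 kcal/mol for the barrier in electronic energy above the minimum at the reactant end of the path at ωB97M-V/def2-TZVP//B3LYP-D3(BJ)/def2-SVP in the gas phase came out 4.4 kcal/mol too low.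

I want the energy of the whole step as well. The step carries a reaction energy of -38.7 kcal/mol in electronic energy between the minima at the two ends of the path at ωB97M-V/def2-TZVP//B3LYP-D3(BJ)/def2-SVP in the gas phase.

Next I go to the saddle point itself. It has a single imaginary frequency of 253i cm-1. What moves in that mode? H4-C2 makes up 99% of the stretching of the two forming and breaking bonds in the imaginary mode, and B4-H4 makes up 1% of the stretching of the two forming and breaking bonds in the imaginary mode.

I take the bond that forms and look at its distance. The optimised structure has an H4-C2 distance of 2.11 Å at the transition state. The forecast of 1.50 Å for H4-C2 came out 0.61 Å too short. For scale, I note an H4-C2 distance of 1.10 Å at the product end of the path.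

Now the bond that breaks. It starts from a B4-H4 distance of 1.22 Å at the reactant end of the path. At the saddle point I read a B4-H4 distance of 1.24 Å at the transition state. The forecast of 1.33 Å for B4-H4 came out 0.09 Å too long, which counts as a hit.

Distances alone leave me short of the electronic picture, so I add charges and bond orders. By bond order is meant the Wiberg bond order in the IAO basis, by charge the IAO charge, at B3LYP-D3(BJ)/def2-SVP. I begin with the atoms. For the carbon I note a charge of 0.28 e on C2 at the reactant end of the path, and then a charge of 0.32 e on C2 at the transition state. For the boron I note a charge of -0.25 e on B4 at the reactant end of the path, and then a charge of -0.19 e on B4 at the transition state. For the migrating hydrogen I note a charge of -0.02 e on H4 at the reactant end of the path, and then a charge of -0.03 e on H4 at the transition state.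

Now the bonds at the saddle point. The two drawn as changing show H4-C2 with a bond order of 0.06 and B4-H4 with a bond order of 0.88. Beside them stand C2-O5 with a bond order of 1.54 and B4-O5 with a bond order of 0.54.

How far has each of the two drawn bonds come? H4-C2 has covered 3% of the way to its product bond order, and B4-H4 has covered 8% of the way to its product bond order. The two forming and breaking bonds have made 6% of their change in bond order on average. I also note a synchronicity of 0.53 at the transition state. Along the path the bonds change in one stage. The blind forecast that the transition state would be early holds: this is an early transition state.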